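Which number is the barrier of this step, when one saddle point can be quoted as several?

Begin with the structures. The step as drawn is `C1(c2c3cccc(Br)c3n([c:6]2[O-:5])C)=Nc2ccccc2/C1=N\OCCBr.C(=C)[CH2:4][Br:9]>>C(=C)[CH2:4][O:5][c:6]1c(c2cccc(c2n1C)Br)C1=Nc2c(cccc2)/C1=N\OCCBr.[Br-:9]`. In the substrate, O5 carries the negative charge. C6 is bonded to O5, to the ring nitrogen that bears the methyl group, and to a ring carbon that bears a fused bicyclic group with an oxime ether chain ending in bromine. In the allyl bromide, C4 bears Br9 and a vinyl group. Comparing the two sides, O5-C4 is the new bond and C4-Br9 is lost, and Br9 appears as bromide.

The change drawn is an SN2 attack on an alkyl halide by an aryloxide.

How high is the saddle point? What becomes of that height when the kind of energy changes? And from where is it counted?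

The source of geometries and energies is a neural network potential, OrbMol v2. In this answer, gas-phase electronic energy is meant, counted from the isolated molecules, where nothing else is named. This step has a barrier of 9.3 kcal/mol, in electronic energy, above the separated molecules. The path started from a single initial conformer.

Now take the next kind of energy on offer here, free energy. The treatment of low modes after Grimme gives each vibration an entropy between that of a harmonic oscillator and that of a free rotor, and the softer the vibration, the closer it comes to the rotor, while zero-point energy and enthalpy stay harmonic. Free energy (Grimme's treatment of low modes, 1 atm and 298 K) instead of electronic energy raises the barrier measured from the separated molecules by 13.8 kcal/mol. That leaves the step with a barrier of 23.1 kcal/mol, in free energy, above the separated molecules.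

What about the zero of the count? Two partners allow two zeros, and the same saddle point can be measured from either. From the complex of both partners the electronic barrier is 10.5 kcal/mol higher than from the separate molecules. The step then has a barrier of 19.8 kcal/mol, in electronic energy, above the complex of both partners. Turning to free energy once more, the same saddle point stands at a barrier of 20.8 kcal/mol, in free energy, above the complex of both partners. The potential mimics ωB97M-V with def2-TZVPD.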